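`CC(C)/[CH:6]=[S+:5]/[O-:1].Fc1ccccc1[CH:3]=[CH2:7]>>CC(C)[C@H:6]1[S:5][O:1][CH2:7][C@@H:3]1c1ccccc1F`

`CC(C)/[CH:6]=[S+:5]/[O-:1].C1CC([CH:3]=[CH2:7])C1>>CC(C)[C@H:6]1[S:5][O:1][CH2:7][C@@H:3]1C1CCC1`

As drawn, from left to right, either reaction is a 1,3-dipolar cycloaddition of a sulfine (a thiocarbonyl oxide) to an alkene.

What stays the same in both reactions is the sulfine. Its carbon C6 bears an isopropyl group and one hydrogen and is double-bonded to S5; S5, drawn with a formal positive charge, carries O1, drawn with a formal negative charge. The alkene also keeps one frame in both reactions: a double bond between C3 and C7, with C7 a methylene end and C3 bearing one hydrogen and the varied group. Two bonds form, C6-C3 and O1-C7, and they join the two outer atoms of the sulfine's C6, S5, O1 unit to the two alkene carbons. No bond breaks outright: C6-S5 and C3-C7, double as drawn, each drops to a single bond.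

The one group that is changed sits on C3, an end of the new C6-C3 bond. In the 2-fluorophenyl member it is a benzene ring bonded to C3, with fluorine on the ring carbon next to the point of attachment. In the cyclobutyl member it is a saturated four-membered carbon ring, bonded to C3 through one of its ring carbons. Each product is a five-membered ring with S5, O1, C7, C3 and C6 in sequence, drawn with a defined configuration at C3 and C6: `CC(C)[C@H]1SOC[C@@H]1c1ccccc1F` from the 2-fluorophenyl member and `CC(C)[C@H]1SOC[C@@H]1C1CCC1` from the cyclobutyl member.

The barriers are told at B3LYP-D3(BJ)/def2-SVP, in the gas phase, all of them; one set of geometries, from B3LYP-D3(BJ)/def2-SVP, serves both kinds of energy, and the harmonic frequencies come from there too; a gap is called only where it is larger than 1.0 kcal/mol; a barrier means, for both members, the height above the separated molecules; 298.15 K and 1 atm, ideal gas, are the conditions of the free energies; at the saddle point the two molecules move as one: of two molecules' translation and rotation only one molecule's is left, and the free energy counts that loss where the electronic energy does not. The members are compared by their exo transition states, and the endo ones are left out.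

In electronic energy, the 2-fluorophenyl member has a barrier of 6.8 kcal/mol and the cyclobutyl member one of 11.1 kcal/mol: the two lie 4.3 kcal/mol apart, and the 2-fluorophenyl member has the lower barrier.

The 2-fluorophenyl member's barrier stands at 22.0 kcal/mol and the cyclobutyl member's at 25.7 kcal/mol in free energy: the two lie 3.7 kcal/mol apart, and the 2-fluorophenyl member has the lower barrier.

The barriers move by +15.2 kcal/mol for the 2-fluorophenyl member and by +14.6 kcal/mol for the cyclobutyl member between electronic energy and free energy; the cyclobutyl member's barrier less the 2-fluorophenyl member's makes a gap of +4.3 kcal/mol before the change and of +3.7 kcal/mol after, a move of 0.6 kcal/mol.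

For the 436 pairs counted in this class, which 356 reactions make up, by size, the median move is 14.8 kcal/mol for a barrier and 0.4 kcal/mol for a gap, and eight gaps of ten move by 0.8 kcal/mol or less; of the 297 pairs whose gap is called in electronic energy, the order is kept in free energy by 245, turned round by none and too close to call for 52; this pair is one of those counted.

If a further pair of this class is in question, the gap in free energy is usually found within 0.8 kcal/mol of the gap in electronic energy; against a gap's 0.4 kcal/mol, a barrier's own median move is 14.8 kcal/mol: twice as much or more; these numbers leave aside how near the harmonic treatment comes to the truth.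

The gap of this pair moves by 0.6 kcal/mol, which lies within the 0.8 kcal/mol of eight in ten; the 2-fluorophenyl member has the lower barrier in electronic energy and in free energy alike: the order holds.

How often such an estimate holds was counted on some computed cases of the class; for further cases it may hold less often.

Oxidised sulfur needs a larger basis than def2-SVP. With the geometries unchanged, a better level, ωB97M-V/def2-TZVP, gives electronic barriers of 18.5 kcal/mol for the 2-fluorophenyl member and 22.2 kcal/mol for the cyclobutyl member.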